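Look at the reaction as drawn: `CCC(=O)[N-:8][N+:9](C)=[CH2:7].C[Se][CH:5]=[CH2:6]>>CCC(=O)[N:8]1[N:9](C)[CH2:7][CH2:6][C@H:5]1[Se]C`. What sits on the atoms that react? In the first molecule, N8 carries the propanoyl group and a formal negative charge. Its neighbour N9 carries a methyl group and a formal positive charge, and N9 is doubly bonded to C7, a bare methylene end. In the second molecule, C5 carries the methylseleno group and C6 is the unsubstituted methylene end. Which bonds change? C7-C6 forms and N8-C5 forms, while C7-N9 drops to a single bond and C6-C5 drops to a single bond. The product is a five-membered ring with two neighbouring nitrogens. As drawn, from left to right, this step is a 1,3-dipolar cycloaddition of an azomethine imine to an alkene.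

What would you forecast from the structures alone? The forecaster reasoned that the acyl group on N8 should temper that nitrogen's nucleophilicity. It expected the selenium donor to make the alkene reactive toward the dipole's carbon end. The forecaster argued that polar matching should lower the barrier relative to an unactivated alkene. It assumed that an electronic energy should carry no entropic term. The forecaster reasoned that turning two pi bonds into two sigma bonds should be downhill. It expected the lost stabilisation of the dipole to cost some of this.

Now fix the convention. The level is ωB97M-V/def2-TZVP//B3LYP-D3(BJ)/def2-SVP in the gas phase, the energies are given in electronic energy and a barrier is counted from the separated molecules, unless something else is named. How high is the exo saddle point? The calculation finds a barrier of 12.9 kcal/mol above the separated molecules, in electronic energy at ωB97M-V/def2-TZVP//B3LYP-D3(BJ)/def2-SVP in the gas phase. The blind forecast of 12.0 kcal/mol for the barrier in electronic energy above the separated molecules at ωB97M-V/def2-TZVP//B3LYP-D3(BJ)/def2-SVP in the gas phase was 0.9 kcal/mol too low, which counts as a hit.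

Now change the kind of energy. With zero-point energy in place, you get a barrier of 14.1 kcal/mol above the separated molecules, in electronic energy with zero-point energy at ωB97M-V/def2-TZVP//B3LYP-D3(BJ)/def2-SVP in the gas phase. Enthalpy comes next, with a barrier of 13.8 kcal/mol above the separated molecules, in enthalpy at ωB97M-V/def2-TZVP//B3LYP-D3(BJ)/def2-SVP in the gas phase. Go on to free energy and you reach a barrier of 26.6 kcal/mol above the separated molecules, in free energy (harmonic, 1 atm) at ωB97M-V/def2-TZVP//B3LYP-D3(BJ)/def2-SVP in the gas phase. Treat the low modes after Grimme and you have a barrier of 27.7 kcal/mol above the separated molecules, in free energy (low modes after Grimme, 1 atm) at ωB97M-V/def2-TZVP//B3LYP-D3(BJ)/def2-SVP in the gas phase. What is the standard state of a free energy for dissolved molecules? It is a fixed concentration at which each species is counted, in place of a fixed gas pressure. Counted that way, the harmonic treatment gives a barrier of 24.7 kcal/mol above the separated molecules, in free energy (harmonic, 1 M) at ωB97M-V/def2-TZVP//B3LYP-D3(BJ)/def2-SVP in the gas phase. The low modes after Grimme then give a barrier of 25.8 kcal/mol above the separated molecules, in free energy (low modes after Grimme, 1 M) at ωB97M-V/def2-TZVP//B3LYP-D3(BJ)/def2-SVP in the gas phase.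

Now keep the geometries and change the level. On the geometries optimised at B3LYP-D3(BJ)/def2-SVP, the saddle point's and those of the minima on both sides, the barrier in electronic energy above the separated molecules in the gas phase comes to 6.6 kcal/mol at B3LYP-D3(BJ)/def2-SVP, 10.7 kcal/mol at M06-2X/6-31G(d), 13.5 kcal/mol at M06-2X/def2-TZVP and 12.9 kcal/mol at ωB97M-V/def2-TZVP. In electronic energy in the gas phase, the change from B3LYP-D3(BJ)/def2-SVP to M06-2X/6-31G(d)//B3LYP-D3(BJ)/def2-SVP raises the barrier, counted from the separated molecules, by 4.1 kcal/mol. Likewise, in electronic energy in the gas phase, the change from B3LYP-D3(BJ)/def2-SVP to M06-2X/def2-TZVP//B3LYP-D3(BJ)/def2-SVP raises the barrier, counted from the separated molecules, by 6.9 kcal/mol.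

Where does the step lead? You get a reaction energy that comes to -39.4 kcal/mol between the minima at the two ends of the path, in electronic energy at B3LYP-D3(BJ)/def2-SVP in the gas phase. The path shows a reaction energy that comes to -43.1 kcal/mol between the minima at the two ends of the path, in electronic energy at ωB97M-V/def2-TZVP//B3LYP-D3(BJ)/def2-SVP in the gas phase. The step has a reaction energy that comes to -50.6 kcal/mol between the separate, relaxed molecules of the two sides, in electronic energy at ωB97M-V/def2-TZVP//B3LYP-D3(BJ)/def2-SVP in the gas phase. The blind forecast of -32.0 kcal/mol for the reaction energy in electronic energy between the separate, relaxed molecules of the two sides at ωB97M-V/def2-TZVP//B3LYP-D3(BJ)/def2-SVP in the gas phase was 18.6 kcal/mol too high.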